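What could be seen before any calculation? Only the drawn molecules, the list of bonds that change, and the question asked. The forecaster had no energy, no length and no bond order. The two molecules need names at the outset: partner A is `Cl[c:8]1[cH:3][cH:7][cH:4]o1`, which bears C3, C4, C7 and C8, and partner B is `C[N:2]=[O:1]`, which bears O1 and N2. In the drawing, partner A is a five-membered ring with one ring oxygen, and that oxygen is flanked by C8 and C4. C8 carries the chlorine, C4 a hydrogen. Partner B is a methyl group on a nitrogen that is doubly bonded to oxygen. The whole change is `Cl[c:8]1o[cH:4][cH:7][cH:3]1.C[N:2]=[O:1]>>C[N:2]1[C@@:8]2(Cl)O[C@H:4]([CH:7]=[CH:3]2)[O:1]1`. Two bonds form, C8-N2 and C4-O1, and the ring oxygen ends up as a bridge in the bicyclic product `CN1O[C@H]2C=C[C@]1(Cl)O2`. The reacting atoms close a ring of six at the transition state, and the approach is endo.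

From these drawings the forecaster reasoned toward three things. On the barrier, the forecaster argued that the five-membered ring would give up its delocalisation reluctantly, while it thought that the weak double bond and the low empty orbital of the nitroso group should keep the electronic cost down. It reasoned that joining two molecules into one would add an entropic cost on top, and that the free-energy barrier should follow from these contributions. On the lengths, the forecaster thought that nitrogen would be the more electrophilic end of the nitroso group. It expected the chlorine lone pairs to steady a developing positive character on C8. The bond at C8 was therefore expected to be the shorter of the two at the saddle point, with the bond at C4 expected to be noticeably longer. On the look of the transition state, the forecaster judged that the adduct would be only mildly favourable, and it concluded that the saddle point should lie midway between the two sides.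

Which of these can be checked with geometry alone? The lengths. The optimised saddle point has C8-N2 at 1.61 Å at the transition state, against C8-N2 at 1.50 Å at the product end of the path. For this bond, the blind forecast of 2.02 Å for C8-N2 at the transition state came out 0.41 Å too long. What of the other contact? There the structure shows C4-O1 at 2.08 Å, which compares with C4-O1 at 1.45 Å at the product end of the path. The blind forecast of 2.25 Å for C4-O1 at the transition state came out 0.17 Å too long.

A length does not say how much of a bond is there, and for that a definition is needed: by bond order is meant the Wiberg bond order in the IAO basis, by charge the IAO charge, at B3LYP-D3(BJ)/def2-SVP. With it, the bond order of C4-O1 at the transition state, 0.36, is smaller than that of C8-N2, 0.74. Expressed as progress, C8-N2 stands at 80% of its change in bond order at the transition state, while C4-O1 stands at 39% of its change in bond order. Where does that leave the pair as a whole? In the calculation, the two forming bonds have made 60% of their change in bond order on average. As to the position of the saddle point, the blind forecast that the transition state would be central holds: the transition state is central.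

How high does it lie? Before an energy can be quoted its convention has to be fixed: the level is ωB97M-V/def2-TZVP//B3LYP-D3(BJ)/def2-SVP in the gas phase and the energies are given in free energy (low modes after Grimme, 1 atm), unless something else is named; a barrier is counted from the separated molecules. What does it cost to bend each molecule into its shape at the saddle point? Here the electronic distortion energy of partner A at B3LYP-D3(BJ)/def2-SVP in the gas phase, 32.0 kcal/mol, is larger than that of partner B, 8.1 kcal/mol. Set against these costs stands an electronic interaction energy of -27.6 kcal/mol between the two distorted partners at the transition state at B3LYP-D3(BJ)/def2-SVP in the gas phase. The outcome of that electronic analysis is a barrier in electronic energy above the separated molecules at B3LYP-D3(BJ)/def2-SVP in the gas phase that comes to 12.4 kcal/mol. The quantity that was asked about is a different one, and for it the calculation arrives at a barrier in free energy (low modes after Grimme, 1 atm) above the separated molecules at ωB97M-V/def2-TZVP//B3LYP-D3(BJ)/def2-SVP in the gas phase that comes to 33.6 kcal/mol. Against that number, the blind forecast of 25.0 kcal/mol for the barrier in free energy (low modes after Grimme, 1 atm) above the separated molecules at ωB97M-V/def2-TZVP//B3LYP-D3(BJ)/def2-SVP in the gas phase came out 8.6 kcal/mol too low.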